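The case under discussion is the step `COC(=O)c1ccc([C:1]#[N+:2][N-:9][C:7](C)=[CH2:6])cc1>>COC(=O)c1ccc([C:1]2=[N:2][N:9]=[C:7](C)[CH2:6]2)cc1`. C1 carries an aryl ring whose para position holds the methyl ester group, and C1 is triply bonded to N2. N2 bears the formal positive charge and N9 the formal negative charge. C7, bonded to N9, carries a methyl group and is doubly bonded to the methylene end, C6.

The step drawn here, read from left to right, is a 1,5-electrocyclisation of an N-vinyl nitrile imine.

The product `COC(=O)c1ccc([C:1]2=[N:2][N:9]=[C:7](C)[CH2:6]2)cc1` holds a five-membered ring. The new bond C1-C6 closes it, and no bond is drawn as breaking. In the drawing, N9-C7 rises to a double bond, C7-C6 drops to a single bond, and C1-N2 drops to a double bond.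

For what follows, charges are IAO charges and bond orders are Wiberg bond orders in the IAO basis, at B3LYP-D3(BJ)/def2-SVP. Several questions stand open. How far has C1-C6 come at the saddle point, and what has happened meanwhile along the chain of atoms between C1 and C6? Does charge move onto either end of the new bond? How high is the climb, and where does the step end?

The calculation locates a saddle point with a single imaginary frequency of 428i cm-1. The new bond stands there at a C1-C6 distance of 2.41 Å at the transition state, with a C1-C6 bond order of 0.32. C1-C6 has covered 27% of the way to its product bond order. The finished ring has a C1-C6 distance of 1.50 Å at the product end of the path.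

Along the chain, the saddle-point structure has a C7-C6 bond order of 1.54 at the transition state and an N9-C7 bond order of 1.30. At the other end of the chain, the same structure has an N9-N2 bond order of 1.36 and a C1-N2 bond order of 1.98. The saddle point is early, and the path runs in one stage.

Now the two ends of the new bond. The calculation finds C1 with a charge of 0.05 e at the reactant end of the path and C6 with a charge of -0.38 e. Beside these stand C1 with a charge of 0.05 e at the transition state and C6 with a charge of -0.38 e.

What does the climb to this point cost? The level is ωB97M-V/def2-TZVP//B3LYP-D3(BJ)/def2-SVP in the gas phase and the energies are given in electronic energy, unless something else is named; a barrier is counted from the minimum at the reactant end of the path. The climb comes out as a 14.0 kcal/mol barrier in electronic energy above the minimum at the reactant end of the path at ωB97M-V/def2-TZVP//B3LYP-D3(BJ)/def2-SVP in the gas phase.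

And with a continuum medium around the molecule? Going from the gas phase to the SMD (solvation model based on density) continuum model of acetonitrile at B3LYP-D3(BJ)/def2-SVP, in electronic energy, moves the barrier, counted from the reactant at its lowest located minimum, by 0.4 kcal/mol, which counts as about the same.

Where, finally, does the ring end up on the energy scale? The step closes with a reaction energy of -51.6 kcal/mol in electronic energy between the minima at the two ends of the path at ωB97M-V/def2-TZVP//B3LYP-D3(BJ)/def2-SVP in the gas phase.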